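`C[C:7](O)([OH:8])[C@H:4](C)[C:6]#N`

You have four bonds to settle here, C7-C6, C4-O8, C4-C6 and C7-O8: which are made and which are broken in `C[C:7](O)([OH:8])[C@H:4](C)[C:6]#N>>C[C@@:7](O)([C:6]#N)[C@@H:4](C)[OH:8]`? A class here gathers steps in which the same bonds change; in this step a carbon-carbon bond forms, a carbon-oxygen bond forms, a carbon-carbon bond breaks and a carbon-oxygen bond breaks; its fellow members are steps that start from one molecule, from two public data sets, recomputed here. Of a structure only the changing bonds, and which of them have an atom in common, decide on membership; 10 non-hydrogen atoms is the largest member's size.

What is the reactant, then? It is one open-chain molecule with no ring, and its reacting atoms sit on two directly bonded carbons. Look at C7: it bears a methyl group and two hydroxyl groups, and the oxygen of one of those hydroxyl groups is O8. And C4? It bears a methyl group, one hydrogen and the cyano group, whose carbon is C6.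

Which partners change? C4-C6 breaks and C7-C6 forms, so the cyano group is handed from C4 to C7. C7-O8 breaks and C4-O8 forms in the same step, so the hydroxyl group of O8 is handed from C7 to C4. What do the reacting atoms look like at the saddle point? C4, C6, C7 and O8 form a ring of four atoms there.

The product, an isomer of the reactant, carries the cyano group on C7, beside a methyl group and the other hydroxyl group, and the hydroxyl group of O8 on C4, beside a methyl group and a hydrogen. How many stereocentres are drawn? The reactant has one, C4; the product has two, C4 and C7.

The geometries come from B3LYP-D3(BJ)/def2-SVP; the barriers, electronic energies in the gas phase, count from the minimum at the reactant end of the path. Between B3LYP-D3(BJ)/def2-SVP and ωB97M-V/def2-TZVP this step's barrier moves by -2.6 kcal/mol: from 92.9 kcal/mol to 90.3 kcal/mol. Of its class 95 steps are computed alike: for them that move has a median of +4.9 kcal/mol, and eight of ten lie between +1.5 kcal/mol and +8.1 kcal/mol: this step lies under the lower end of that span. A next step of this class computed alike: its barrier at B3LYP-D3(BJ)/def2-SVP plus the class's median, give or take 3.4 kcal/mol, is what to expect at ωB97M-V/def2-TZVP: it held in eight of ten or more of these steps. Taken as it is, this step's barrier at B3LYP-D3(BJ)/def2-SVP misses the one at ωB97M-V/def2-TZVP by 2.6 kcal/mol; the class's median added gives a sum of 97.8 kcal/mol, 7.5 kcal/mol away: outside the allowance; here the barrier at B3LYP-D3(BJ)/def2-SVP taken as it is lies nearer than the sum. This step is itself among the 95 steps counted.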